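`O=[c:7]1[o:9][c:6](-c2ccc(-c3ccccc3Cl)cc2)[n:1][s:8]1`

Which of the bonds C6-O9, S8-C7, C6-N1 and C7-O9 break, which change their order, and what does the step leave behind in `O=[c:7]1[o:9][c:6](-c2ccc(-c3ccccc3Cl)cc2)[n:1][s:8]1>>O=[C:7]=[O:9].Clc1ccccc1-c1ccc([C:6]#[N+:1][S-:8])cc1`? As drawn, from left to right, this step is a loss of carbon dioxide from a 1,3,4-oxathiazol-2-one to a nitrile sulfide. Two bonds have to break, C6-O9 and S8-C7, and no bond forms between atoms that were apart. The reactant `O=[c:7]1[o:9][c:6](-c2ccc(-c3ccccc3Cl)cc2)[n:1][s:8]1` is a five-membered ring whose atoms run C7, O9, C6, N1, S8 and back to C7. C7 is the carbonyl carbon of the ring: it carries an exocyclic oxygen by a double bond and is joined in the ring to O9 and to S8. O9 links C7 to C6. C6 carries an aryl group, and N1 stands between C6 and S8. N1 and S8 bear no substituent outside the ring. The aryl group on C6 is a benzene ring joined at its para position to a second benzene ring, and this second ring has a chlorine on the carbon next to the link between the two rings. No bond of either benzene ring and no bond to chlorine stands among those that change. With C6-O9 and S8-C7 broken, the ring is open and two molecules separate. One holds C7, O9 and the exocyclic oxygen: C7-O9 rises to a double bond, which gives `O=C=O`. The other, `[S-:8][N+:1]#[C:6]c1ccc(-c2ccccc2Cl)cc1`, holds C6, N1 and S8: C6-N1 rises to a triple bond, C6 keeps the aryl group, N1 bears a formal positive charge, and S8, bonded to N1 alone, bears a formal negative charge. Counted from the reactant at its lowest located minimum: electronic energies, gas phase, geometries from B3LYP-D3(BJ)/def2-SVP throughout. 33.7 kcal/mol at B3LYP-D3(BJ)/def2-SVP, 33.1 kcal/mol at B3LYP-D3(BJ)/def2-TZVP: this step's barrier moves by -0.6 kcal/mol between the two. Among the 97 steps of its class computed alike the median move is -0.6 kcal/mol; between -0.8 kcal/mol and -0.3 kcal/mol lie eight of ten: this step lies inside that span. The barrier at B3LYP-D3(BJ)/def2-SVP with the class's median added came within 0.3 kcal/mol of the barrier at B3LYP-D3(BJ)/def2-TZVP in eight of ten or more of these steps: allow for as much on a next step of the class. For this step the sum is 33.1 kcal/mol and the barrier at B3LYP-D3(BJ)/def2-TZVP 33.1 kcal/mol: 0.0 kcal/mol apart, within the allowance. On the same geometries the more reliable ωB97M-V/def2-TZVP gives this step a barrier of 41.4 kcal/mol.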